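`COc1ccccc1[N:4]=[N+:9]=[N-:3].C1[CH:5]=[CH:1]1>>COc1ccccc1[N:4]1[N:9]=[N:3][C@H:1]2C[C@@H:5]12`

`CC(C)(C)[N:4]=[N+:9]=[N-:3].C1[CH:5]=[CH:1]1>>CC(C)(C)[N:4]1[N:9]=[N:3][C@@H:1]2C[C@H:5]12`

The pair shown is made of two reactions of a single class: from left to right as drawn, a 1,3-dipolar cycloaddition of an azide to an alkene each time.

The single change between the two structures is the group on N4: a 2-methoxyphenyl group in the 2-methoxyphenyl member, a tert-butyl group in the tert-butyl member. The left-hand side of each reaction holds two molecules: an organic azide with the nitrogen chain N4, N9, N3, and cyclopropene, whose double bond joins C5 and C1. The right-hand side holds one bicyclic molecule, in which a five-membered ring of N4, N9, N3, C1 and C5 is fused at C1 and C5 to the three-membered carbon ring. N4-C5 and N3-C1 are the new bonds, present on the right-hand side alone. N4-N9 drops to a single bond, and C5-C1 drops to a single bond. The formal charges on N9 and N3 are gone on the right-hand side. On both sides the changed group stands directly on N4, an atom whose bonds change: on the left N4 is the end of the azide chain, on the right a ring atom also bonded to N9 and C5. In the 2-methoxyphenyl member a benzene ring carbon is bonded to N4, and the methoxy group stands on the neighbouring ring carbon, further off. In the tert-butyl member N4 carries a carbon bearing three methyl groups.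

The four numbers rest on the structures optimised at B3LYP-D3(BJ)/def2-SVP; two reaction energies within 1.0 kcal/mol of each other are too close to call; otherwise the more negative one is named as the lower; the reaction energies compared are electronic ones, for the gas phase; either member's reaction energy is a difference between the separate, relaxed molecules of the two sides: right-hand side less left-hand side.

The 2-methoxyphenyl member's reaction energy at B3LYP-D3(BJ)/def2-SVP amounts to -52.7 kcal/mol, the tert-butyl member's to -52.2 kcal/mol; with a difference of 0.5 kcal/mol no lower member is named.

The reaction energies at ωB97M-V/def2-TZVP are -56.3 kcal/mol (the 2-methoxyphenyl member) and -54.9 kcal/mol (the tert-butyl member): the 2-methoxyphenyl member is lower in reaction energy by 1.4 kcal/mol.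

The difference, the tert-butyl member's reaction energy less the 2-methoxyphenyl member's, is what a formal exchange would cost or give: the tert-butyl member's reaction forwards together with the 2-methoxyphenyl member's backwards.

The 2-methoxyphenyl member's reaction energy shifts by -3.6 kcal/mol between B3LYP-D3(BJ)/def2-SVP and ωB97M-V/def2-TZVP; the tert-butyl member's shifts by -2.7 kcal/mol; the difference between the two changes by 0.9 kcal/mol, from +0.5 kcal/mol to +1.4 kcal/mol.

In this class, where 490 pairs of 505 reactions are counted, a reaction energy shifts by 2.9 kcal/mol in the median, a difference by 0.4 kcal/mol (sizes only); eight in ten differences change by 0.9 kcal/mol at most; for the 350 pairs that can be ranked at B3LYP-D3(BJ)/def2-SVP, the ranking at ωB97M-V/def2-TZVP is the same in 297, reversed in 3 and too close to call in 50; this pair was itself counted.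

On a further pair from this class, take the difference at ωB97M-V/def2-TZVP to be its value at B3LYP-D3(BJ)/def2-SVP: within 0.9 kcal/mol of that value eight times out of ten; the ranking is kept in 297 of 350 ranked pairs; single reaction energies are shifted at least twice as much, 2.9 kcal/mol against 0.4 kcal/mol in the median; the 0.9 kcal/mol reflects how the differences scatter, not how accurate either level is.

Carried over unchanged, this pair's difference would be off by 0.9 kcal/mol, within the 0.9 kcal/mol allowed; and a ranking is possible at ωB97M-V/def2-TZVP (the 2-methoxyphenyl member lower) but not at B3LYP-D3(BJ)/def2-SVP.

How often such an estimate holds was counted on some computed cases of the class; for further cases it may hold less often.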